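How high is the barrier when a ketone takes up two hydrogens from an iridium complex? We put the step on the board: `O=[N+]([O-])c1cccc([C:4](CCn2ccnc2)=[O:1])c1.[IrH+:5]<-1<-2<-3<-45(<-[cH-]6[cH]4[cH]1[cH]3[cH]62)<-[NH2:3]CC[N:2]5S(=O)(C)=O>>O=[N+]([O-])c1cccc([C@@H:4](CCn2ccnc2)[OH:1])c1.[Ir+:5]<-1<-2<-3<-45([NH:3]CC[N:2]5S(=O)(C)=O)<-[cH]5[cH]4[cH]3[cH]1[cH-]52`. The neural network potential OrbMol v2 gave both energies and geometries. We begin at the metal, where H5 sits directly on Ir5 and H3 sits on N3. The ligands on Ir5 at the start include cyclopentadienyl and a mesylated ethylenediamine, and a carbon chain links N3 to N2, giving a ring that contains Ir5. The charges drawn on the metal and on its ring cancel, and the complex is neutral. In the partner, C4 carries O1, an aromatic ring with a nitro group, and a chain that ends in an imidazole ring. This is one step of the cycle, from a complex treated as already formed. The two molecules lie together as one complex at the start and at the end. In kind, the step is a transfer of two hydrogens, one from iridium and one from nitrogen, to a carbonyl group. As the drawing has it, C4-H5 and O1-H3 form, and Ir5-H5 and N3-H3 break.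

The forecaster had the structures, the type of step, the method and a remark on the start, and no number. It took the hydride H5 and the polarised amine proton H3 to move to the carbonyl together in an outer-sphere step, starting from a hydrogen-bonded encounter complex in which N3-H3 already donated to O1. The nitro group, it reasoned, made C4 more electrophilic and pulled the barrier down. The methanesulfonyl group and the bare ring ligand both weakened the hydride, although that same group made N3-H3 more acidic, and the forecaster settled on a middling barrier. It expected hydride transfer to run ahead of proton transfer, with H3 still largely on N3 at a saddle point that sat central to slightly late. The forecaster judged the amido product, held by nitrogen-to-metal donation and a retained alcohol hydrogen bond to N3, to lie slightly uphill, since it took the loss of the iridium-hydride bond to roughly offset the new carbon-hydrogen and oxygen-hydrogen bonds, a mistaken tally that leaves out the loss of a nitrogen-hydrogen bond and the carbonyl π bond.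

Now we turn to the calculation. OrbMol v2 imitates ωB97M-V/def2-TZVPD; a small network trained at this level on like steps corrected the electronic energies. We take the energies first and the geometry after them. Counting starts at the starting form, with gas-phase electronic energy. Our step carries a barrier of 19.1 kcal/mol. One arrangement and conformer of the partners was followed, and a lower one is not ruled out. The forecast of 10.0 kcal/mol for the barrier turned out 9.1 kcal/mol too low. Counted from the start, the final form is 5.6 kcal/mol higher, and that leaves a return barrier of 13.5 kcal/mol. On the end minus the start the forecaster gave 4.0 kcal/mol, which is 1.6 kcal/mol too low. Zero-point energy is left out of the electronic energies, while a hydrogen moves in this step.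

Now we follow the hydrogens on the board, with H5 first. The hydride still bridges metal and carbon at the transition state, nearer to carbon, while the proton is on the move. Ir5-H5 runs from 1.59 Å at the outset to 1.95 Å at the top. The guess for Ir5-H5 at the transition state, 1.72 Å, lay 0.23 Å too short. C4-H5 goes from 1.21 Å at the top to 1.10 Å at the finish. For C4-H5 at the transition state the forecast came to 1.62 Å, 0.41 Å too long. We move on to H3. N3-H3 is 1.02 Å at the outset and 1.11 Å at the top, and at the top the angle N3-H3-O1 comes to 166°. No length is given for O1-H3 in the transition structure, where the method is less sure. At the finish O1-H3 measures 0.98 Å. We finish with the atoms around these hydrogens, starting at the carbonyl. At the outset O1-C4 is 1.22 Å, at the top 1.32 Å, at the finish 1.41 Å. At the metal we write down both nitrogens. At the top Ir5-N3 is 2.10 Å; it is 2.15 Å at the outset and 1.96 Å at the finish. At the outset Ir5-N2 is 2.09 Å, at the top 2.03 Å, at the finish 2.00 Å. In the arrangement computed, the aromatic ring on C4 points away from the ring ligand of Ir5.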